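Student: In `FC(F)(F)[C:7]1=[C:6](C(F)(F)F)[C@@:8]2(c3cccc(Cl)c3)O[C@@H:3]1[CH:9]=[CH:2]2>>FC(F)(F)[c:7]1[c:6](C(F)(F)F)[c:8](-c2cccc(Cl)c2)o[cH:3]1.[CH:2]#[CH:9]`, which bonds have to be made and broken, and how high is the barrier?

Tutor: Two bonds have to break, C8-C2 and C3-C9. No two atoms that stand apart in the reactant become joined; what has to be made is multiple bonding, on C8-C6, C7-C3 and C9-C2.

As drawn, from left to right, this step is a retro-Diels-Alder loss of an alkyne from a 7-oxanorbornadiene to a furan.

Take the reactant piece by piece. It is a bicycle with C8 and C3 as bridgeheads, and a single oxygen atom forms one bridge between them. One carbon bridge runs from C8 through C6 and C7 to C3 and holds the C6-C7 double bond. The other runs from C8 through C2 and C9 to C3 and holds the C9-C2 double bond. The two carbon bridges make up a six-membered ring, and each of them closes a five-membered ring with the oxygen.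

Now the substituents. C6 and C7 each carry a trifluoromethyl group. C8 carries a meta-chlorophenyl group, and C3 carries a hydrogen atom. C2 and C9 carry one hydrogen atom each.

Now the changes. C8-C2 breaks and C3-C9 breaks, which releases the two-carbon bridge as ethyne, and C9-C2 rises to a triple bond. In the remaining ring, C8-C6 rises to a double bond, C7-C3 rises to a double bond, and C6-C7 drops to a single bond. The oxygen keeps its two bonds, to C8 and C3. What is new is the furan ring, in which the oxygen is flanked by C8, with its aryl group, and C3, with its hydrogen; these two atoms are no longer stereocentres.

The geometries come from B3LYP-D3(BJ)/def2-SVP; the barriers, electronic energies in the gas phase, count from the reactant at its lowest located minimum.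

0.0 kcal/mol: by so much this step's barrier moves from B3LYP/def2-SVP, 34.0 kcal/mol, to B3LYP-D3(BJ)/def2-SVP, 34.0 kcal/mol.

Over 193 steps of the class, computed alike, that change has a median of 0.0 kcal/mol; its middle eight tenths run from -0.5 kcal/mol to +0.7 kcal/mol: this step lies inside that span.

A small median move, 0.0 kcal/mol: what counts on a next step of this class computed alike is the allowance, 0.7 kcal/mol around the barrier at B3LYP/def2-SVP with the median added: it held in eight of ten or more of these steps.

On this step itself 34.0 kcal/mol with the median added gives 34.0 kcal/mol, 0.0 kcal/mol from the 34.0 kcal/mol at B3LYP-D3(BJ)/def2-SVP: within that allowance; with nothing added the two barriers lie 0.0 kcal/mol apart; this step is one of the 193 steps counted.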